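`C/[CH:3]=[N+:6](/C)[O-:9].FC(F)(F)OC[C:5]#[CH:2]`

Student: What happens to the bonds when this nitrone meets this alkyne?

Tutor: Begin with the ring of five atoms in which the bonds change: C3, N6, O9, C2 and C5. You can find each of them by its label in the reaction as drawn, `C/[CH:3]=[N+:6](/C)[O-:9].FC(F)(F)OC[C:5]#[CH:2]>>C[C@H:3]1[N:6](C)[O:9][CH:2]=[C:5]1COC(F)(F)F`. As drawn, from left to right, this step is a 1,3-dipolar cycloaddition of a nitrone to an alkyne.

Take the two molecules one at a time. In `C/[CH:3]=[N+:6](/C)[O-:9]`, C3 carries a methyl group and a hydrogen and is double-bonded to N6. N6 carries a second methyl group and the formal positive charge, and O9, bonded to N6, carries the formal negative charge. In `FC(F)(F)OC[C:5]#[CH:2]`, C2 is the terminal alkyne carbon with its hydrogen, and C5 carries a methylene group that leads through an oxygen to the trifluoromethyl group.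

Now read across the arrow. Two new bonds form: C3-C5 links the carbon of the nitrone to the substituted alkyne carbon, and O9-C2 links the oxygen to the terminal alkyne carbon. C3-N6 drops to a single bond. C5-C2 is a triple bond on the left and a double bond on the right. Go round the ring of the product, `C[C@@H:3]1[C:5](COC(F)(F)F)=[CH:2][O:9][N:6]1C`, and you meet C3, N6, O9, C2 and C5, then C3 again. The formal charges on N6 and O9 are gone there, and C3 and N6 each still carry their methyl groups.

Two conventions come next. For the path, what follows is electronic energy at B3LYP-D3(BJ)/def2-SVP in the gas phase, with each barrier counted from the complex of the two partners, wherever nothing else is named. Also, charges are IAO charges and bond orders are Wiberg bond orders in the IAO basis.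

Look at the pairs C3 and C5, and O9 and C2. 1% into the stretch of the path in which the bonds change, the electronic energy at B3LYP-D3(BJ)/def2-SVP in the gas phase stands at 6.0 kcal/mol above the complex of the two partners; C3-C5 is 2.79 Å long (bond order 0.04), O9-C2 is 2.42 Å long (0.08).

Do C3-C5 and O9-C2 change together, or one after the other? Along the path O9-C2 and C3-C5 change together.

Where does the transition state lie? The transition state lies at 41% of the stretch of the path in which the bonds change.

Is that early or late? Early or late is judged here by the bond orders: on average the two forming bonds have come 31% of their way at the transition state (early under 40%, late over 60%), which makes it early; the place on the way, in per cent of the stretch, is a second measure.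

Look again at the pairs C3 and C5, and O9 and C2. 41% into the stretch of the path in which the bonds change, the electronic energy at B3LYP-D3(BJ)/def2-SVP in the gas phase stands at 14.7 kcal/mol above the complex of the two partners; C3-C5 is 2.29 Å long (bond order 0.29), O9-C2 is 2.01 Å long (0.37). The point at 41% of that stretch is not the path's end: its energy stands 58.0 kcal/mol above the minimum at the product end of the path. The calculation gives a reaction energy of -43.3 kcal/mol between the minima at the two ends of the path, in electronic energy at B3LYP-D3(BJ)/def2-SVP in the gas phase.

How high is the climb to the transition state? In the calculation, the step has a barrier of 14.7 kcal/mol above the complex of the two partners, in electronic energy at B3LYP-D3(BJ)/def2-SVP in the gas phase. Beside it stands a barrier of 17.5 kcal/mol above the complex of the two partners, in electronic energy at ωB97M-V/def2-TZVP//B3LYP-D3(BJ)/def2-SVP in the gas phase.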